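Three nitrogen atoms in a row make up the reacting chain of `CN(C)C(=O)[N-:9]/[N+:5](C)=[N:4]/C`. N4 at one end carries a methyl group and is joined to N5 by a double bond. N5 in the middle carries a second methyl group and the formal positive charge. N9 at the other end carries the formal negative charge and a dimethylcarbamoyl group, whose carbonyl carbon is bonded directly to it. The other partner, `C[C:8]#[CH:7]`, has a carbon-carbon triple bond between C7 and C8. C7 is the terminal carbon and bears one hydrogen, and C8 bears a methyl group. The product as drawn is `CN(C)C(=O)[N:9]1[N:5](C)[N:4](C)[CH:7]=[C:8]1C`. Comparing it atom by atom with the two reactants gives the connections: N4 is now bonded to C7, and N9 is now bonded to C8. The two ends of the nitrogen chain thus add across the two carbons of the triple bond, while N5 keeps its two nitrogen neighbours and its methyl group. Two bonds form, N4-C7 and N9-C8. The ring of the drawn product consists of N9, N5, N4, C7 and C8, so it has five members. N4-N5 drops to a single bond, and C7-C8 drops to a double bond. Both formal charges are gone in the product, where each of the three ring nitrogens has three single bonds. The labels also give the orientation: C8 with its methyl group stands beside N9 with the dimethylcarbamoyl group, and C7 with its hydrogen stands beside N4 with its methyl group. At the transition state the reacting atoms form a ring of five atoms. How high is the barrier of this step?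

Energies are electronic, at B3LYP-D3(BJ)/def2-SVP; the barrier is counted from the complex of the two partners; each number in a solvent rests on single points at the gas-phase geometries and is set against the gas phase; 0.5 kcal/mol or less counts as about the same. The calculation assigns this step a barrier of 18.0 kcal/mol in the gas phase. Acetonitrile raises the barrier by 1.8 kcal/mol in the conductor-like model and raises it by 1.1 kcal/mol in SMD. Toluene raises the barrier by 1.0 kcal/mol in the conductor-like model and lowers it by 0.3 kcal/mol in SMD: the second counts as about the same as in the gas phase. Of the two solvents in the conductor-like model, acetonitrile gives the higher barrier, by 0.8 kcal/mol. The charges are IAO charges. The labelled atoms are N4, N5 and N9 of the nitrogen chain and C7 and C8 of the triple bond; at them N4-C7 and N9-C8 form, N4-N5 drops to a single bond, C7-C8 drops to a double bond, and N5-N9 is drawn as a single bond on both sides. Signs aside, the labelled atoms bear 0.26 e less charge at the transition state than at the reactant end of the path. Of every 100 steps computed alike whose labelled atoms bear over 0.10 e less charge, signs aside, at the transition state, acetonitrile in the conductor-like model lowers the barrier in 31, leaves it about the same in 35 and raises it in 34: this step is one of the 34 with the higher barrier; in SMD acetonitrile raises this step's barrier.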